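`Cc1noc(C)c1-c1cc(OCC(C)C)cc([CH:5]=[O:1])c1.[RuH:4]1<-2<-3<-4<-5<-6(<-[NH2:3]CC[N]1S(c1ccc(C)cc1)(=O)=O)<-[cH]1[cH]6[cH]2[cH]3[cH]5[cH]41`

A: Which groups sit next to Ru4 in this pair, an aryl aldehyde and a ruthenium hydride? Here it is: `Cc1noc(C)c1-c1cc(OCC(C)C)cc([CH:5]=[O:1])c1.[RuH:4]1<-2<-3<-4<-5<-6(<-[NH2:3]CC[N]1S(c1ccc(C)cc1)(=O)=O)<-[cH]1[cH]6[cH]2[cH]3[cH]5[cH]41>>Cc1noc(C)c1-c1cc(OCC(C)C)cc([CH2:5][OH:1])c1.[Ru:4]<-1<-2<-3<-4<-56([N](S(=O)(=O)c7ccc(cc7)C)CC[NH:3]6)<-[cH]6[cH]5[cH]1[cH]4[cH]2[cH]63`.

B: At the start Ru4 carries benzene and a tosylated ethylenediamine. H4 sits on the metal as well, and H3 sits on the amine nitrogen N3.

A: What do the marks around the metal stand for?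

B: Arrows in the drawing mark atoms through which ligands lend electrons to the metal, and arrows from neighbouring carbons stand together for one side-on hold.

A: Where do the numbers come from?

B: The coordinates and energies were taken from a neural network potential, OrbMol v2.

A: Which bonds change?

B: As drawn, C5-H4 and O1-H3 form, and Ru4-H4 and N3-H3 break. In kind, the step is a transfer of two hydrogens, one from ruthenium and one from nitrogen, to a carbonyl group.

A: How do the partners lie?

B: At the start and at the end the two drawn molecules form one complex. The aromatic ring on C5 points away from the ring ligand of Ru4, and the opposite arrangement was not computed. This is a single step of the cycle, from a complex treated as formed.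

A: The forecaster had the drawing, the type of step and a note on the start, and no number.

B: The forecaster judged H4 strongly hydridic and took H3 as acidified by the chelate and the metal. It had the aldehyde dock first through a hydrogen bond from H3 to O1. It pictured a concerted but uneven step, with the hydride crossing to C5 first and H3 following once charge had gathered on O1. It saw a reactive aldehyde, weakly perturbed by its meta groups, and little steric penalty with the aryl ring turned away from benzene. It thought the barrier low but not negligible, as the gas phase gave no help to charge separation. It placed the saddle point early, with C5-H4 still long.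

A: What did the calculation find?

B: Energies are gas-phase electronic energy, counted from the starting form; every electronic energy includes a correction from a small network trained on similar steps at ωB97M-V/def2-TZVPD. The step takes a climb of 16.3 kcal/mol to the saddle point. The barrier starts from a single arrangement and conformer of the partners, and a lower one is not ruled out. The guess of 8.0 kcal/mol for the barrier ended up 8.3 kcal/mol too low. The electronic energies hold no zero-point energy, and a hydrogen moves in this step.

A: And end against start?

B: The end minus the start is 0.1 kcal/mol, too little to call one the lower.

A: And the hydride?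

B: At the saddle point C5-H4 reads 1.20 Å, and at the transition state Ru4-H4 comes to 1.95 Å. For C5-H4 in the transition state the forecast was 1.65 Å, 0.45 Å too long. The forecast of 1.72 Å for Ru4-H4 in the transition state lay 0.23 Å too short.

A: And the proton?

B: O1-H3 comes to 1.36 Å at the saddle point, and N3-H3 is 1.17 Å in the transition structure. At this saddle point the hydride is already across and the proton is the atom that moves.

A: What else describes that geometry?

B: O1-C5 comes to 1.33 Å in the transition state, and Ru4-N3 is 2.09 Å at the saddle point. The angle N3-H3-O1 is 160° in the transition structure, and at the transition state the angle Ru4-H4-C5 comes to 136°.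

A: What about the lengths elsewhere on the path?

B: No bond lengths are given for the start and the end, as too few were checked.

A: What was the source trained on?

B: OrbMol v2 imitates ωB97M-V in def2-TZVPD.

A: Is a single saddle point the whole path?

B: A stop on the way, at an ion pair in which only the hydride has moved, is not ruled out by this method, and it would mean a second saddle point.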